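`[CH2:8]=[CH:1][CH:4]=[CH2:6].FC(F)[CH:3]=[O:9]>>FC(F)[C@@H:3]1[CH2:8][CH:1]=[CH:4][CH2:6][O:9]1`

`COC/[CH:8]=[CH:1]/[CH:4]=[CH2:6].FC(F)[CH:3]=[O:9]>>COC[C@@H:8]1[CH:1]=[CH:4][CH2:6][O:9][C@@H:3]1C(F)F`

One class holds both reactions shown: taken from left to right as drawn, either one is a hetero-Diels-Alder reaction of a diene with a heterodienophile.

Single change: where the hydrogen member has a hydrogen on C8, the methoxymethyl member has a methoxymethyl group. Left-hand side, both reactions: two molecules. One is the aldehyde with its difluoromethyl group on C3, with C3 and O9 joined by a double bond, the same molecule in both members. The other is a four-carbon chain C8, C1, C4, C6 with C8-C1 and C4-C6 drawn double: plain butadiene in the hydrogen member, and that chain with the methoxymethyl group on the end carbon C8 in the methoxymethyl member. Right-hand side, both reactions: one molecule, a six-membered ring running C3, C8, C1, C4, C6, O9. New on that side: C8-C3 forms, and C6-O9 forms. Gone as double bonds: C8-C1 drops to a single bond, C4-C6 drops to a single bond, C3-O9 drops to a single bond. C1-C4 rises to a double bond, the one double bond in the ring. Where the group sits: on C8 on both sides, directly on an atom whose bonds change. On the left C8 is a doubly bonded chain end; on the right C8 is a ring carbon bonded to C3.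

The same structures, those optimised at B3LYP-D3(BJ)/def2-SVP, are used at both levels; two reaction energies within 1.0 kcal/mol of each other are too close to call; otherwise the more negative one is named as the lower; both reaction energies are defined alike: the difference between the separate, relaxed molecules of the two sides, with the left-hand side subtracted; neither the kind of energy nor the medium changes: each number is an electronic reaction energy in the gas phase.

At B3LYP/def2-SVP, -28.6 kcal/mol is computed as the reaction energy of the hydrogen member, -23.6 kcal/mol as that of the methoxymethyl member; the hydrogen member's reaction energy is the lower of the two, by 5.0 kcal/mol.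

The hydrogen member's reaction energy at B3LYP-D3(BJ)/def2-SVP amounts to -33.9 kcal/mol, the methoxymethyl member's to -32.1 kcal/mol; the hydrogen member's reaction energy is the lower of the two, by 1.8 kcal/mol.

Subtracting the hydrogen member's reaction energy from the methoxymethyl member's gives the energy of a formal exchange: the methoxymethyl member's reaction forwards, the hydrogen member's backwards.

On going from B3LYP/def2-SVP to B3LYP-D3(BJ)/def2-SVP the reaction energy of the hydrogen member shifts by -5.3 kcal/mol, the one of the methoxymethyl member by -8.5 kcal/mol; the difference was +5.0 kcal/mol and becomes +1.8 kcal/mol: a change of 3.2 kcal/mol.

For this class the count runs over 1,499 pairs, which draw on 1,358 reactions: by size, reaction energies shift by 6.8 kcal/mol in the median and differences change by 0.4 kcal/mol; eight in ten differences change by no more than 1.3 kcal/mol; ranking is possible at B3LYP/def2-SVP for 1,148 pairs: at B3LYP-D3(BJ)/def2-SVP the ranking comes out the same in 1,013, opposite in 6, too close to call in 129; this pair is one of the pairs counted for the class.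

Given a further pair from this class, no correction is applied: the difference at B3LYP/def2-SVP is taken over at B3LYP-D3(BJ)/def2-SVP, and eight times out of ten that misses by 1.3 kcal/mol or less; the ranking is kept in 1,013 of 1,148 ranked pairs; for a single reaction energy the median shift is 6.8 kcal/mol: at least twice a difference's 0.4 kcal/mol; agreement between the two settings is counted; the accuracy of either level is a separate matter.

This pair's own difference changes by 3.2 kcal/mol between the two settings, outside the rule's 1.3 kcal/mol; the ranking is the same both times: the hydrogen member lies lower at B3LYP/def2-SVP and at B3LYP-D3(BJ)/def2-SVP.

How often such an estimate holds was counted on some computed cases of the class; for further cases it may hold less often.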